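Which bonds have to be made and broken in `C[Si](C)(C)O[C:9]1=[CH:5][CH2:1][N:8]=[N:2][C@H:4]1C>>C[Si](C)(C)O/[C:9](=[CH:4]/C)[CH:5]=[CH2:1].[N:2]#[N:8]`? Two bonds break, C4-N2 and C1-N8, and no pair of atoms that stands apart in the reactant becomes bonded. Each of the two joins a ring carbon to one end of the nitrogen-nitrogen double bond, N8-N2.

What does the reactant look like as drawn? It is a six-membered ring with two double bonds. The walk round the ring runs C9, C5, C1, N8, N2, C4 and back to C9. One double bond is N8-N2 and the other is C9-C5. C9 carries the trimethylsilyloxy group and C5 carries one hydrogen. C1 is a methylene carbon. C4 carries a methyl group and one hydrogen, and it is a stereocentre.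

What becomes of the bonds that remain? The two nitrogen atoms leave as dinitrogen, so N8-N2 rises to a triple bond. The carbons C4, C9, C5 and C1 stay joined as a chain. C4-C9 rises to a double bond, C5-C1 rises to a double bond, and C9-C5 drops to a single bond. All six changes belong to the same step.

What is left of the ring? The product is an open chain, a diene, with the trimethylsilyloxy group on C9 and the methyl group on C4. The stereocentre at C4 is gone. Read backwards, the equation joins C4 and C1, the two ends of the diene, to the two atoms of dinitrogen.

No structure was relaxed in a solvent: each number there rests on single points at the gas-phase geometries and is set against the gas phase; energies are electronic, at B3LYP-D3(BJ)/def2-SVP, the barrier counted from the minimum at the reactant end of the path; 0.5 kcal/mol or less counts as about the same.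

The calculation finds a barrier of 13.2 kcal/mol in the gas phase for the step from ring to diene.

The conductor-like model raises the barrier by 2.0 kcal/mol in acetonitrile and raises it by 1.1 kcal/mol in toluene.

SMD raises the barrier by 2.5 kcal/mol in acetonitrile and raises it by 1.4 kcal/mol in toluene.

Which of the two continuum models is used, the conductor-like one or SMD, moves the barrier by no more than 0.5 kcal/mol for either solvent.

The charges are IAO charges.

The labelled atoms are C9, C5, C1, N8, N2 and C4 of the ring as drawn: C4-N2 and C1-N8 break, C4-C9 and C5-C1 rise to double bonds, C9-C5 drops to a single bond, and N8-N2 rises to a triple bond.

The labelled atoms bear about as much charge, whatever its sign, at the transition state as at the reactant end of the path.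

Take 100 steps computed alike whose labelled atoms bear about as much charge, signs aside, at the transition state: acetonitrile in the conductor-like model lowers the barrier in 51 of them, leaves it about the same in 33 and raises it in 16; this step is among the 16 with the higher barrier; in SMD acetonitrile raises this step's barrier.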